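Question: how high is the barrier for the methyl shift in `C[C:7](C)=[CH:6]/[N:9]=[C:3](/N)[CH3:4]>>C[C:7](C)(/[CH:6]=[N:9]\[C-:3]=[NH2+])[CH3:4]`, and what does its transition state look like when a forecast made from the structures alone is set beside the calculation?

The forecaster could see the two drawn structures, the list of bonds that change, the level and the medium. It could see no energy, no length and no bond order. The drawing shows the reactant `C[C:7](C)=[CH:6]/[N:9]=[C:3](\[CH3:4])N` as a neutral chain. In it the methyl carbon C4 sits on C3, and C3 also carries the amino group and a double bond to N9. N9 is joined to C6, and C6 is doubly bonded to C7, which bears two methyl groups. In the product `C[C:7](C)([CH3:4])/[CH:6]=[N:9]\[C-:3]=[NH2+]` the methyl carbon stands on C7. C4-C7 forms and C4-C3 breaks. C7 now carries three methyl groups, C6-C7 and C3-N9 drop to single bonds, C6 is drawn with a double bond to N9, and C3 is drawn with a negative formal charge and a double bond to the amino nitrogen, now positively charged.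

The forecaster reasoned that a saturated carbon moving from one end of this chain to the other would get no orbital help of the kind an unsaturated migrating group could offer. It pictured a bridged arrangement, and it thought that the methyl carbon would be only weakly bound to both ends there. Such an arrangement should be costly, in the forecaster's view. The forecaster argued that the product would add to the cost, since it would carry separated charges and should have lost the conjugation of the reactant. From this it expected a very high barrier, above what pericyclic steps would usually show. The forecaster inferred that a step so strongly endothermic should have a late transition state. On the lengths, it expected C4-C7 to be already fairly short and C4-C3 to be well stretched, with the forming bond guessed as the shorter of the two.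

Now the geometry of the optimised saddle point. It is characterised by a single imaginary frequency of 606i cm-1, and the path runs in one stage. The migrating carbon starts from a C4-C3 distance of 1.51 Å at the reactant end of the path. The saddle point shows a C4-C3 distance of 2.24 Å at the transition state. For this breaking bond, the forecast of 2.15 Å for C4-C3 is 0.09 Å shorter than the calculated value and counts as a hit. The other contact of the methyl carbon appears as a C4-C7 distance of 2.16 Å. The forecast of 2.05 Å for C4-C7 is 0.11 Å shorter than the calculated value and counts as a hit. The path ends with a C4-C7 distance of 1.54 Å at the product end of the path.

How far have the bonds changed at that point? A convention is needed here: charges are IAO charges and bond orders are Wiberg bond orders in the IAO basis, at B3LYP-D3(BJ)/def2-SVP. The methyl carbon is bound through C4-C7 with a bond order of 0.48 at the transition state and C4-C3 with a bond order of 0.39. Along the chain the analysis has C7-C6 with a bond order of 1.32 and C6-N9 with a bond order of 1.42. Counted as progress, the two forming and breaking bonds have made 55% of their change in bond order on average. The same analysis yields a synchronicity of 0.88 at the transition state. As to the place of the saddle point along the path, the blind forecast that the transition state would be late does not hold: the transition state is central.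

What remains is the energy. For all that comes next, barriers are counted from the minimum at the reactant end of the path; unless something else is named they are given in electronic energy, in the gas phase, at ωB97M-V/def2-TZVP//B3LYP-D3(BJ)/def2-SVP. The two ends of the path are separated by a reaction energy of 30.3 kcal/mol in electronic energy between the minima at the two ends of the path at ωB97M-V/def2-TZVP//B3LYP-D3(BJ)/def2-SVP in the gas phase. Two other functionals can be set beside the reference one. The level of the geometry itself has an 82.3 kcal/mol barrier in electronic energy above the minimum at the reactant end of the path at B3LYP-D3(BJ)/def2-SVP in the gas phase. A second single-point evaluation leads to an 87.7 kcal/mol barrier in electronic energy above the minimum at the reactant end of the path at M06-2X/def2-TZVP//B3LYP-D3(BJ)/def2-SVP in the gas phase. The answer to the question asked is an 87.0 kcal/mol barrier in electronic energy above the minimum at the reactant end of the path at ωB97M-V/def2-TZVP//B3LYP-D3(BJ)/def2-SVP in the gas phase. On that height, the blind forecast of 70.0 kcal/mol for the barrier in electronic energy above the minimum at the reactant end of the path at ωB97M-V/def2-TZVP//B3LYP-D3(BJ)/def2-SVP in the gas phase lies 17.0 kcal/mol under the calculated value.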